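`n1(C(F)F)c(C)nn(c1=O)-c1[c:9]c(c(Cl)cc1Cl)N(C[CH:4]=[CH2:8])C(=O)Nc1ccc(Cl)cc1`

How high is the barrier to joining C4 and C9 in this molecule? The reaction is `n1(C(F)F)c(C)nn(c1=O)-c1[c:9]c(c(Cl)cc1Cl)N(C[CH:4]=[CH2:8])C(=O)Nc1ccc(Cl)cc1>>FC(F)n1c(=O)n(nc1C)-c1[c:9]2[C@@H:4](CN(c2c(Cl)cc1Cl)C(=O)Nc1ccc(Cl)cc1)[CH2:8]`. As drawn, the step is a five-membered ring closure by an aryl radical onto an allyl group.

The reactant carries its unpaired electron on C9, a ring carbon with two substituted neighbours. One neighbour bears the urea nitrogen, and the other bears the five-membered heterocycle with its methyl and difluoromethyl groups. Neither chlorine atom of the ring sits on a neighbour of C9. The urea nitrogen also carries the allyl group, in which C4 is the inner alkene carbon and C8 the terminal methylene carbon.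

One new bond is drawn: C4-C9 forms. C8-C4 drops to a single bond, and in the product the unpaired electron stands on C8, a methylene carbon attached to C4 outside the new ring.

Two questions concern the transition state. How far apart are C4 and C9 there, and how much has the C8-C4 bond stretched? The saddle point shows C4-C9 of length 2.33 Å in the transition structure and a C8-C4 distance of 1.34 Å at the saddle point. Beside these stands a C8-C4 distance of 1.33 Å in the path's first minimum. The drawn product corresponds to a C4-C9 distance of 1.52 Å at the product end of the path and a C8-C4 distance of 1.48 Å at the path's end.

What does this arrangement cost? For the energies, barriers start from the path's first minimum, as gas-phase free energy (Grimme's treatment of low modes, 298 K, 1 atm). The origin of both energies and geometries is OrbMol v2, which is a neural network potential. This step has a 2.0 kcal/mol barrier. And where does the product lie? The calculation shows a reaction energy of -35.1 kcal/mol between the path's two minima. A single initial conformer stands behind the barrier. The potential was fitted to ωB97M-V in def2-TZVPD.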